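What has to be made and broken in `[CH2:3]=[N+:8]=[N-:5].COC[C:4](C)=[CH2:1]>>COC[C@:4]1(C)[CH2:3][N:8]=[N:5][CH2:1]1`, and how high is the barrier of this step?

The step drawn here, read from left to right, is a 1,3-dipolar cycloaddition of a diazo compound to an alkene.

Two bonds have to be made, C3-C4 and N5-C1. Nothing is cut outright; two drawn double bonds give way instead: C3-N8 drops to a single bond, and C4-C1 drops to a single bond.

The diazo compound is `[CH2:3]=[N+:8]=[N-:5]`, a chain of three atoms. C3 is its carbon end, a methylene carbon bearing two hydrogens and doubly bonded to N8. N8 is the central atom and carries a formal positive charge. N5 is the nitrogen end, with a formal negative charge and N8 as its one neighbour.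

The alkene is `COC[C:4](C)=[CH2:1]`. C1 is its methylene end, bearing two hydrogens. C4 is the other alkene carbon, and it carries two substituents: a methyl group and a methoxymethyl group, which is joined to C4 through its methylene carbon. Neither substituent has a bond on the list of changes.

The two molecules are paired so that the carbon end C3 meets the substituted carbon C4, and the nitrogen end N5 meets the methylene end C1.

The product `COC[C@:4]1(C)[CH2:3][N:8]=[N:5][CH2:1]1` holds a new five-membered ring of C4, C3, N8, N5 and C1, with a double bond between the two nitrogens and no formal charges. C4 is now a ring carbon bearing the methyl and methoxymethyl groups, and C3 and C1 are ring methylene carbons, each bonded to a nitrogen.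

Counted from the separated molecules: electronic energies, gas phase, geometries from B3LYP-D3(BJ)/def2-SVP throughout. 15.1 kcal/mol at B3LYP-D3(BJ)/def2-SVP, 18.8 kcal/mol at ωB97M-V/def2-TZVP: this step's barrier moves by +3.7 kcal/mol between the two. Among the 633 steps of its class computed alike the median move is +4.0 kcal/mol; between +3.2 kcal/mol and +5.8 kcal/mol lie eight of ten: this step lies inside that span. For a next step of this class computed alike: add the class's median to the barrier at B3LYP-D3(BJ)/def2-SVP and allow for 1.8 kcal/mol: so near the sum came to the barrier at ωB97M-V/def2-TZVP in eight of ten or more of these steps. For this step the sum is 19.1 kcal/mol and the barrier at ωB97M-V/def2-TZVP 18.8 kcal/mol: 0.3 kcal/mol apart, within the allowance.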